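`Fc1ccc([C:9]#[N+:3][O-:6])cc1.O=C[C:2](Cl)=[CH2:5]`

Five atoms carry the whole change, and at the saddle point they form a ring of five: C9, N3 and O6 from one molecule, C2 and C5 from the other. The three-atom unit belongs to `Fc1ccc([C:9]#[N+:3][O-:6])cc1`, where C9 is joined to a fluorophenyl ring and O6 bears the formal negative charge. The two-atom unit is the carbon-carbon double bond of `O=C[C:2](Cl)=[CH2:5]`, in which C2 holds a chlorine and an aldehyde group and C5 is a methylene end.

Which bonds have to change to reach `O=C[C@:2]1(Cl)[O:6][N:3]=[C:9](c2ccc(F)cc2)[CH2:5]1`? C9-C5 forms and O6-C2 forms. The triple bond C9-N3 drops to a double bond, and C5-C2 drops to a single bond. The chlorine and the aldehyde group stay on C2, now next to the ring oxygen. At the saddle point, the aldehyde's carbonyl group is s-cis to the reacting double bond C5-C2.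

At which level was this saddle point located? The saddle point and the minima on both sides of it were optimised at B3LYP-D3(BJ)/def2-SVP in the gas phase. The two other levels are single points on those same structures.

What convention do the energies keep? Throughout, energies are given in electronic energy at B3LYP-D3(BJ)/def2-SVP in the gas phase, unless something else is named, and a barrier is counted from the separated molecules.

How does the barrier respond when the level is exchanged while the basis set is kept? According to the single points, in electronic energy in the gas phase, the change from B3LYP-D3(BJ)/def2-SVP to PBE0-D3(BJ)/def2-SVP//B3LYP-D3(BJ)/def2-SVP moves the barrier, counted from the separated molecules, by 0.2 kcal/mol, which counts as about the same.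

What does the step to the third level do, where the basis set differs as well? Here, in electronic energy in the gas phase, the change from B3LYP-D3(BJ)/def2-SVP to ωB97M-V/def2-TZVP//B3LYP-D3(BJ)/def2-SVP raises the barrier, counted from the separated molecules, by 5.6 kcal/mol.

How high, then, is the barrier at each of the three levels? Side by side, the barrier in electronic energy above the separated molecules in the gas phase, always with the saddle point and the minima on both sides as optimised at B3LYP-D3(BJ)/def2-SVP, comes to 4.9 kcal/mol at B3LYP-D3(BJ)/def2-SVP, 5.0 kcal/mol at PBE0-D3(BJ)/def2-SVP and 10.5 kcal/mol at ωB97M-V/def2-TZVP.

What about the energy of the ring once it is closed? The geometry's own level yields a reaction energy in electronic energy between the separate, relaxed molecules of the two sides at B3LYP-D3(BJ)/def2-SVP in the gas phase that comes to -44.1 kcal/mol. The second level in the series has a reaction energy in electronic energy between the separate, relaxed molecules of the two sides at PBE0-D3(BJ)/def2-SVP//B3LYP-D3(BJ)/def2-SVP in the gas phase that comes to -50.3 kcal/mol. For the third, the computed value is a reaction energy in electronic energy between the separate, relaxed molecules of the two sides at ωB97M-V/def2-TZVP//B3LYP-D3(BJ)/def2-SVP in the gas phase that comes to -51.2 kcal/mol.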